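The structures come before anything else: `C1CO[B:1]([CH2:7][CH:5]=[CH2:3])O1.CC[CH:6]=[O:2]>>CC[C@H:6]([CH2:3][CH:5]=[CH2:7])[O:2][B:1]1OCCO1`. The step drawn here, read from left to right, is an allylboration of an aldehyde. In the boronic ester, B1 sits in a ring of five atoms, with two oxygens on boron linked through a two-carbon bridge. The third group on boron is C7, a methylene joined to C5. C5 bears one hydrogen and is double-bonded to C3, a methylene end. The second molecule is propanal: C6 carries one hydrogen and an ethyl group, and its double bond goes to O2. C3-C6 forms, joining the methylene end to the carbonyl carbon, and B1-O2 forms, while C7-B1 breaks. Within the three-carbon unit, C3-C5 drops to a single bond and C5-C7 rises to a double bond. O2-C6 drops to a single bond. At the saddle point the reacting atoms form a ring of six atoms, in a boat form. In the product, C6 is a stereocentre bearing hydrogen, the ethyl group, O2 and C3; boron bears O2 in place of C7, and the alkene ends at C7. B3LYP-D3(BJ)/def2-SVP, gas phase, for energies, geometries and harmonic frequencies alike; in this class two molecules meet at the saddle point, and both barriers count from the separated molecules. Zero-point energy is what a molecule's vibrations keep at absolute zero; a barrier takes in its change from starting point to saddle point. This step has an electronic barrier of 6.6 kcal/mol; with zero-point energy it stands at 8.9 kcal/mol: a correction of +2.3 kcal/mol. In the 56 steps counted for this class the median correction is +1.9 kcal/mol, four in five from +1.4 kcal/mol to +2.4 kcal/mol; this step's correction lies inside that range. To estimate a further step of this class, add 1.9 kcal/mol to its electronic barrier and expect to be within 0.5 kcal/mol, as for at least four in five counted steps. This step's own sum, 8.5 kcal/mol, misses the computed 8.9 kcal/mol by 0.4 kcal/mol: inside the margin.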